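`COC(=O)[CH:9]=[N+:5]=[N-:7].C[C:4]#[C:3]Br`

Let us start with what both reactions share. The partner on the right of the board is `C[C:4]#[C:3]Br` in both, with C3 carrying the bromine and C4 the methyl group. On the left stands a carbon, C9, bound to N5, with N7 at the end of the chain. In both reactions C9-C3 forms and N7-C4 forms, and C9, N5, N7, C4 and C3 close into a ring of five atoms, as in the methoxycarbonyl member: `COC(=O)[CH:9]=[N+:5]=[N-:7].C[C:4]#[C:3]Br>>COC(=O)[C@H:9]1[N:5]=[N:7][C:4](C)=[C:3]1Br`.

One thing differs: the group on C9. One member carries methoxycarbonyl there, `COC(=O)[CH:9]=[N+:5]=[N-:7]`, and the other carries 4-chlorophenyl, `[N-:7]=[N+:5]=[CH:9]c1ccc(Cl)cc1`. The change sits directly on an atom that gains a bond. What does this exchange do to the barrier? And what do we find at the transition state, on C9 and on the atoms around it?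

A word on the energies: the level is ωB97M-V/def2-TZVP//B3LYP-D3(BJ)/def2-SVP in the gas phase and the energies are given in electronic energy, unless something else is named; a barrier is counted from the separated molecules. Between our two members, going from the methoxycarbonyl member to the 4-chlorophenyl member lowers the barrier in electronic energy above the separated molecules at ωB97M-V/def2-TZVP//B3LYP-D3(BJ)/def2-SVP in the gas phase by 4.9 kcal/mol, from 20.9 kcal/mol to 16.0 kcal/mol.

Now the transition states, one member beside the other. For the charges, the bond orders are of Wiberg's kind, in the IAO basis and the charges are IAO charges, at B3LYP-D3(BJ)/def2-SVP. We begin at C9, where the group sits and where C9-C3 forms. What charge does C9 carry as it meets C3? In the calculation, the charge on C9 at the transition state of the 4-chlorophenyl member, -0.12 e, is more positive than that at the transition state of the methoxycarbonyl member, -0.17 e.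

The other new bond is N7-C4, at the opposite end of the chain from the group. What charge does N7 carry there? Here the charge on N7 at the transition state of the methoxycarbonyl member, -0.05 e, is more positive than that at the transition state of the 4-chlorophenyl member, -0.09 e.

What about the progress of the two new bonds, and the two alkyne carbons? The two members are about the same in the mean share of their change in bond order that the two forming bonds have made, the charge on C3, the charge on C4 and the synchronicity, all at the transition state. Where on the path do these saddle points sit? The transition state is early in both members.

And where does the step end? With the ring closed, the reaction energy in electronic energy between the separate, relaxed molecules of the two sides at ωB97M-V/def2-TZVP//B3LYP-D3(BJ)/def2-SVP in the gas phase for the 4-chlorophenyl member, -58.0 kcal/mol, is lower than that for the methoxycarbonyl member, -51.8 kcal/mol. Beside the gap in barriers we write a second pair: the barrier in electronic energy above the separated molecules at B3LYP-D3(BJ)/def2-SVP in the gas phase for the 4-chlorophenyl member, 12.2 kcal/mol, is lower than that for the methoxycarbonyl member, 16.3 kcal/mol.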